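Student: I keep finding different values for the barrier of this cycloaddition, so which number is "the barrier"?

Tutor: Let us begin with the bonds. In `N#CC[N:2]=[N+:5]=[N-:3].N#CC[CH:6]=[CH2:9]>>N#CC[N:2]1[N:5]=[N:3][CH2:9][C@H:6]1CC#N` the azide `N#CC[N:2]=[N+:5]=[N-:3]` meets the alkene `[CH2:9]=[CH:6]CC#N`. N2-C6 forms and N3-C9 forms, and these are the two new bonds of the step. C6-C9 drops to a single bond, and N2-N5 drops to a single bond as well. The product `N#CC[C@@H:6]1[CH2:9][N:3]=[N:5][N:2]1CC#N` holds a ring of five atoms: N2, N5, N3, C9 and C6. Each partner carries a cyanomethyl group, one on N2 and one on C6, and both groups come through unchanged. At the transition state the reacting atoms form a ring of five atoms.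

So there is one saddle point. How high does it lie, and above what? Before any value can be quoted we need a convention: energies are given in electronic energy at ωB97M-V/def2-TZVP//B3LYP-D3(BJ)/def2-SVP in the gas phase, unless something else is named, and a barrier is counted from the separated molecules. On that footing the calculation gives a barrier in electronic energy above the separated molecules at ωB97M-V/def2-TZVP//B3LYP-D3(BJ)/def2-SVP in the gas phase that comes to 16.4 kcal/mol.

Now the starting point of the count. Where else can one stand when the counting begins? What does the climb look like from there? With the same saddle point, the computed result is a barrier in electronic energy above the complex of the two partners at ωB97M-V/def2-TZVP//B3LYP-D3(BJ)/def2-SVP in the gas phase that comes to 22.6 kcal/mol. Both values describe the same passage over the same point; what differs is where you stand when you begin to count.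

How far apart do the two zeros lie at the level that supplied the geometries? There, counted from the complex of the two partners the barrier in electronic energy at B3LYP-D3(BJ)/def2-SVP in the gas phase is 8.2 kcal/mol higher than counted from the separated molecules. One caution: in a basis of this size each partner borrows the other's basis functions once the two are close, which lowers the complex and the transition state by a few kcal/mol against the separated molecules (basis-set superposition).

The second thing to vary is the level of theory, with every geometry kept as it is. What does each one make of the same structures? Side by side, the barrier in electronic energy above the separated molecules in the gas phase, always with the saddle point and the minima on both sides as optimised at B3LYP-D3(BJ)/def2-SVP, comes to 9.9 kcal/mol at B3LYP-D3(BJ)/def2-SVP, 14.0 kcal/mol at B3LYP-D3(BJ)/def2-TZVP, 18.5 kcal/mol at M06-2X/def2-TZVP, 13.1 kcal/mol at PBE0-D3(BJ)/def2-TZVP and 16.4 kcal/mol at ωB97M-V/def2-TZVP.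

You can also read each of these as a shift against the geometry's own level. For the step to the triple-zeta basis with the functional unchanged, in electronic energy in the gas phase, the change from B3LYP-D3(BJ)/def2-SVP to B3LYP-D3(BJ)/def2-TZVP//B3LYP-D3(BJ)/def2-SVP raises the barrier, counted from the separated molecules, by 4.2 kcal/mol. With another functional, in electronic energy in the gas phase, the change from B3LYP-D3(BJ)/def2-SVP to PBE0-D3(BJ)/def2-TZVP//B3LYP-D3(BJ)/def2-SVP raises the barrier, counted from the separated molecules, by 3.3 kcal/mol. And for the third, in electronic energy in the gas phase, the change from B3LYP-D3(BJ)/def2-SVP to M06-2X/def2-TZVP//B3LYP-D3(BJ)/def2-SVP raises the barrier, counted from the separated molecules, by 8.6 kcal/mol.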